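What has to happen to the bonds in `Brc1ccc(C2([S@H+:4][SiH2-:3])CC2)cc1>>Brc1ccc(C2([S:4][SiH3:3])CC2)cc1`, and how high is the barrier of that step?

The bond to be made is Si3-H4, and the bond to be broken is S4-H4. The step drawn here, read from left to right, is a shift of a hydrogen from sulfur to silicon in the Lewis adduct of a silylene with a single thiol molecule, the second half of the insertion into the S-H bond, computed in the gas phase.

Take the reactant from the two atoms that carry a formal charge. In `[SiH2-:3][SH+:4]C1(c2ccc(Br)cc2)CC1`, S4 carries a formal positive charge and three substituents: Si3, H4 and a carbon atom of the organic part. The drawing marks S4 as a stereocentre. Si3 carries a formal negative charge and two hydrogen atoms beside its bond to S4, and H4 is bonded to S4 alone. The carbon atom attached to sulfur is a member of a three-membered carbon ring. It also bears a benzene ring, and a bromine atom stands on that benzene ring opposite the point of attachment.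

The product `[SiH3:3][S:4]C1(c2ccc(Br)cc2)CC1` has the new Si3-H4 bond: Si3 now bears three hydrogen atoms and S4, S4 bears Si3 and the ring carbon, and neither atom carries a formal charge.

B3LYP-D3(BJ)/def2-SVP for energies, geometries and harmonic frequencies alike, an ideal gas at 298.15 K and 1 atm; in this class one molecule passes through the saddle point, and barriers count from the reactant at its lowest located minimum. The Gibbs free energy of activation is the electronic barrier plus the changes in zero-point energy and thermal enthalpy, plus the entropy term, which is minus the temperature times the change in entropy. The correction of -2.4 kcal/mol carries this step's electronic barrier, 15.2 kcal/mol, to the barrier in free energy, 12.8 kcal/mol. 141 steps of the class are counted: their median correction is -2.2 kcal/mol, and four of five run from -2.8 kcal/mol to -1.7 kcal/mol; this step's correction lies inside that range. A margin of 0.6 kcal/mol around the electronic barrier less 2.2 kcal/mol took in at least four in five of these steps: keep it for a further step. For this step the median correction gives 13.0 kcal/mol, the computed barrier 12.8 kcal/mol: a gap of 0.2 kcal/mol, inside the margin.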